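Take your pencil and start with the two partners, reading off what sits on the atoms that react. In `C[N-:4][N+:3]#[C:1]c1ccccc1` you find the chain C1, N3, N4. C1 carries a phenyl ring, N4 carries a methyl group, and N3 stands between them. N3 has the formal plus charge, N4 has the formal minus charge, and C1 is tied to N3 by a triple bond. Now turn to `Cl[C:6]#[CH:5]`. Here you have two carbons, C5 and C6, joined by a triple bond. C6 carries the chlorine and C5 carries the one hydrogen. Write the step out in full: `C[N-:4][N+:3]#[C:1]c1ccccc1.Cl[C:6]#[CH:5]>>C[n:4]1[n:3][c:1](-c2ccccc2)[c:6](Cl)[cH:5]1`. As drawn, from left to right, this step is a 1,3-dipolar cycloaddition of a nitrile imine to an alkyne.

Now read the right-hand side. You see one five-membered ring, and it carries the methyl group, the phenyl ring and the chlorine. Go round that ring with your finger: N4, N3, C1, C6, C5, and back to N4. Two bonds form, C1-C6 and N4-C5. The chlorine on C6 now stands next to the phenyl-bearing C1, and the hydrogen-bearing C5 is tied to N4, the atom with the methyl group. C1-N3 and C6-C5, both drawn triple on the left, lie inside the ring on the right.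

You need two conventions for what comes next. Keep in mind that unless something else is named, barriers are counted from the complex of the two partners and given in electronic energy, in the gas phase, at B3LYP-D3(BJ)/def2-SVP. Note also that the bond orders are of Wiberg's kind, in the IAO basis.

Now put your eye on C1 and C6, and on N4 and C5: once 2% of the stretch of the path in which the bonds change lies behind, the electronic energy at B3LYP-D3(BJ)/def2-SVP in the gas phase has come to 9.1 kcal/mol above the complex of the two partners; C1-C6 measures 2.61 Å (bond order 0.08), N4-C5 measures 2.56 Å (0.08). Where does the transition state lie? 18% of the stretch of the path in which the bonds change lies before the transition state. How far have the two forming bonds gone there? The two forming bonds have made 15% of their change in bond order at the transition state, on average: by that measure (under 40% early, over 60% late) it is early; where it lies on the way, in per cent of the stretch, is another measure. What does it cost you to cross that saddle point? The calculation gives a barrier that comes to 11.3 kcal/mol above the complex of the two partners, in electronic energy at B3LYP-D3(BJ)/def2-SVP in the gas phase. Beside it stands a barrier that comes to 12.2 kcal/mol above the complex of the two partners, in electronic energy at ωB97M-V/def2-TZVP//B3LYP-D3(BJ)/def2-SVP in the gas phase. The path has a single stage.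

Go back to your two pairs, C1 with C6 and N4 with C5: once 51% of the stretch of the path in which the bonds change lies behind, the electronic energy at B3LYP-D3(BJ)/def2-SVP in the gas phase has come to 11.6 kcal/mol below the complex of the two partners; C1-C6 measures 1.94 Å (bond order 0.71), N4-C5 measures 2.04 Å (0.64). The path goes on beyond the point at 51% of that stretch: the energy there is still 98.1 kcal/mol above the minimum at the product end of the path. In the calculation the step as a whole carries a -109.7 kcal/mol reaction energy between the minima at the two ends of the path, in electronic energy at B3LYP-D3(BJ)/def2-SVP in the gas phase.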